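`O=c1o[cH:7][cH:6][cH:3][c:5]1C(F)(F)F.CS[C:9]#[CH:2]>>CS[C:9]1=[CH:2][C@:5]2(C(F)(F)F)C(=O)O[C@H:7]1[CH:6]=[CH:3]2`

`O=c1o[cH:7][cH:6][cH:3][c:5]1C(F)(F)F.[CH:2]#[CH:9]>>O=C1O[C@H:7]2[CH:6]=[CH:3][C@:5]1(C(F)(F)F)[CH:2]=[CH:9]2`

Read from left to right, both reactions drawn here are of one class: each is a Diels-Alder reaction of a 2-pyrone with an alkyne.

The diene is the same in the methylthio member and the hydrogen member: a six-membered pyrone ring built from the carbonyl carbon, the ring oxygen, and C7, C6, C3 and C5. C7 stands next to the ring oxygen and carries a hydrogen. C5 stands next to the carbonyl carbon and carries the trifluoromethyl group. The alkyne in the methylthio member is a terminal one, with a hydrogen on C2 and the methylthio group on C9. The alkyne in the hydrogen member is acetylene itself, with a hydrogen on each of C2 and C9.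

In both members two new carbon-carbon bonds form, C5-C2 and C7-C9, and no bond breaks. C6-C7 drops to a single bond, C5-C3 drops to a single bond, and C3-C6 rises to a double bond. The triple bond C2-C9 becomes a double bond.

The one group that changes is the group on C9: methylthio in the methylthio member, hydrogen in the hydrogen member. C9 is a reacting atom, one that gains a bond, and the group sits directly on it. Each product is a bridged bicycle with C5 and C7 as bridgeheads, linked by three two-atom bridges: the carbonyl carbon with the ring oxygen, C3 with C6, and C2 with C9.

Every barrier below is computed at B3LYP-D3(BJ)/def2-SVP in the gas phase; the zero of both barriers is the separated molecules; at 1.0 kcal/mol or less a gap counts as too close to call; both kinds of energy are asked on one set of geometries, optimised at B3LYP-D3(BJ)/def2-SVP, with the harmonic frequencies from there; to get the zero-point-corrected energy, the harmonic vibrations' zero-point energy is added to the electronic energy.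

The barriers in electronic energy are 15.2 kcal/mol for the methylthio member and 17.9 kcal/mol for the hydrogen member; the gap is 2.7 kcal/mol, and the lower barrier is the methylthio member's.

In the zero-point-corrected energy the calculation gives 15.9 kcal/mol for the methylthio member and 18.9 kcal/mol for the hydrogen member; the methylthio member's is the lower by 3.0 kcal/mol.

With the change of the kind of energy the methylthio member's barrier moves by +0.7 kcal/mol and the hydrogen member's by +1.0 kcal/mol; with its sign, as the hydrogen member's barrier less the methylthio member's, the gap reads +2.7 kcal/mol and then +3.0 kcal/mol: a move of 0.3 kcal/mol.

For the 533 pairs counted in this class, which 315 reactions make up, the same change of the kind of energy moves a barrier by 0.7 kcal/mol in the median and a pair's gap by 0.2 kcal/mol, sizes without sign; eight of ten gaps move by 0.3 kcal/mol or less; where the gap is called in electronic energy, in 344 pairs, the order holds in the zero-point-corrected energy in 336, turns in none and is too close to call in 8; the count holds this pair too.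

When a further pair of the class is taken up, the gap in the zero-point-corrected energy is estimated as the gap in electronic energy, plus or minus 0.3 kcal/mol in eight cases of ten; a barrier by itself moves by 0.7 kcal/mol in the median, at least twice as far as a gap (0.2 kcal/mol); none of these numbers says how accurate the harmonic treatment is.

For this pair the gap's move is 0.3 kcal/mol: within the 0.3 kcal/mol of eight in ten; the pair's order holds: the methylthio member has the lower barrier in electronic energy and in the zero-point-corrected energy.

How often such an estimate holds was counted on some computed cases of the class; for further cases it may hold less often.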